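At the reactant end of the path two separate molecules stand on the left of the arrow: `[CH:8]#[N+:9][S-:2].N#CC[N:7]=[CH2:4]>>N#CC[N:7]1[CH:8]=[N:9][S:2][CH2:4]1`. One of them is a chain of three heavy atoms. C8 carries one hydrogen and is joined by a triple bond to N9, and N9 is joined by a single bond to S2. The drawing places a formal positive charge on N9 and a formal negative charge on S2. In the other molecule, N7 is joined by a double bond to the methylene carbon C4, and N7 also bears a cyanomethyl group.

On the right of the arrow, the atoms N7, C8, N9, S2 and C4 make up a ring of five, and the drawing carries no formal charges. Two bonds form: C8-N7 joins one end of the chain to the nitrogen of the other molecule, and S2-C4 joins the opposite end to the methylene carbon. The drawing asks for two changes as well in the same step: C8-N9 drops to a double bond, and N7-C4 drops to a single bond. C8 keeps its hydrogen, S2 ends up joined to N9 and C4, and N7 ends up joined to C8, C4 and the carbon of the cyanomethyl group.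

The step drawn here, read from left to right, is a 1,3-dipolar cycloaddition of a nitrile sulfide to an imine.

Two conventions apply from here on. Unless something else is named, an energy here is an electronic energy at B3LYP-D3(BJ)/def2-SVP in the gas phase, and a barrier is counted from the complex of the two partners. Bond orders are Wiberg bond orders in the IAO basis and charges are IAO charges.

The two pairs to look at are C8 with N7 and S2 with C4, the atoms of the two bonds that form. 1% into the stretch of the path in which the bonds change, the electronic energy at B3LYP-D3(BJ)/def2-SVP in the gas phase stands at 3.5 kcal/mol above the complex of the two partners; C8-N7 is 2.56 Å long (bond order 0.06), S2-C4 is 2.98 Å long (0.09).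

Where, in the stretch in which C8-N7 and S2-C4 change, does the transition state lie? The transition state comes at 25% of the stretch of the path in which the bonds change. How high does that saddle point stand above the complex of the two partners? The calculation gives a barrier of 7.3 kcal/mol in electronic energy above the complex of the two partners at B3LYP-D3(BJ)/def2-SVP in the gas phase. Beside it stands a barrier of 10.1 kcal/mol in electronic energy above the complex of the two partners at ωB97M-V/def2-TZVP//B3LYP-D3(BJ)/def2-SVP in the gas phase. How far have the bond changes come at the transition state? Judged by how far the bond changes have come at the transition state, 24% on average (under 40% early, over 60% late), the transition state is early; the per cent of the stretch says where it lies on the way, which is another measure. The path runs in one stage.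

What do C8-N7 and S2-C4 look like at the middle of the stretch? 50% into the stretch of the path in which the bonds change, the electronic energy at B3LYP-D3(BJ)/def2-SVP in the gas phase stands at 5.3 kcal/mol below the complex of the two partners; C8-N7 is 1.63 Å long (bond order 0.79), S2-C4 is 2.58 Å long (0.53). The point at 50% of that stretch is not the path's end: its energy stands 30.2 kcal/mol above the minimum at the product end of the path. The step has a reaction energy in electronic energy between the minima at the two ends of the path at B3LYP-D3(BJ)/def2-SVP in the gas phase that comes to -35.5 kcal/mol.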